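A lone hydrogen on an acetylene carbon and an acetyl group on an alkene carbon: those are the groups at the reacting atoms in the reaction as drawn, `C#[CH:1].C=[C:8](C)[C:3](C)=O>>C#[C:1][C:3](C)=O.C=[CH:8]C`. A carbon-carbon bond forms, a carbon-hydrogen bond forms, a carbon-carbon bond breaks and a carbon-hydrogen bond breaks: this step and the other members of its class, steps that start from two molecules, taken from a public data set and computed anew, share this pattern of bonds. The sorting looks at the changing bonds and at which of them share an atom, at nothing beyond in the molecules; the members hold up to 10 non-hydrogen atoms. Acetylene carries H1 on C1, and C1 has a triple bond to the second carbon, which bears a hydrogen of its own. The other molecule is a ketone: C3 holds the carbonyl oxygen and a methyl group, and its remaining bond runs to C8. C8 is an alkene carbon with a methyl group of its own and a double bond to a methylene end. The two molecules exchange a hydrogen for an acetyl group. On the acetylene side C1-H1 breaks and C3-C1 forms; on the alkene side C3-C8 breaks and C8-H1 forms. At the saddle point C1, H1, C8 and C3 form a ring of four atoms. C1 now bears the acetyl group in place of H1, which gives an alkynyl ketone, and C8 now bears the former H1 in place of the acetyl group, which gives propene. Both barriers are electronic energies in the gas phase, counted from the separated molecules, on geometries from B3LYP-D3(BJ)/def2-SVP. Between B3LYP-D3(BJ)/def2-SVP and ωB97M-V/def2-TZVP this step's barrier moves by +6.0 kcal/mol: from 78.6 kcal/mol to 84.6 kcal/mol. Over 86 steps of the class, computed alike, that change has a median of +5.7 kcal/mol; its middle eight tenths run from +4.0 kcal/mol to +8.3 kcal/mol: this step lies inside that span. For a next step of this class computed alike, add the class's median to its barrier at B3LYP-D3(BJ)/def2-SVP and allow 2.6 kcal/mol either way for the barrier at ωB97M-V/def2-TZVP: in the class itself that held for eight of ten or more of the steps. Two distances for this step: 6.0 kcal/mol between its barriers at B3LYP-D3(BJ)/def2-SVP and at ωB97M-V/def2-TZVP as they stand, 0.3 kcal/mol once the median is added (84.3 kcal/mol): the latter is within the allowance. This step belongs to the 86 steps counted.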